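In `C/[N:1]=[C:3](\C)[O:6][C:7](=O)c1cc(F)cc(F)c1>>C[N:1]([C:3](C)=[O:6])[C:7](=O)c1cc(F)cc(F)c1`, the bond N1-C7 has to be made and the bond O6-C7 has to be broken. The step drawn here, read from left to right, is a Mumm rearrangement.

The reactant `C/[N:1]=[C:3](\C)[O:6][C:7](=O)c1cc(F)cc(F)c1` is an open chain with one aromatic ring at its end. N1 carries a methyl group and is joined to C3 by a double bond. C3 bears a methyl group of its own and a single bond to O6, which gives it three neighbours: N1, O6 and that methyl carbon. O6 has two neighbours, C3 and C7, and links these two carbon atoms. C7 is a carbonyl carbon: it has a double bond to an oxygen atom that carries no label, and it is attached to a six-membered aromatic ring. That ring holds two fluorine atoms, each meta to the ring carbon bearing C7, and a hydrogen atom at each of its other three free positions. Neither side of the reaction carries a formal charge, and no hydrogen atom changes its place between the two sides.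

The acyl group on C7 passes from O6 to N1. C3-O6 rises to a double bond and C3-N1 drops to a single bond. The product `C[C:3](=[O:6])[N:1](C)[C:7](=O)c1cc(F)cc(F)c1` is an imide: N1 now bears three carbon substituents, namely its methyl group, C3 and C7; C3 is the carbonyl carbon of an acetyl group, with O6 as its oxygen; and C7 has N1 where O6 stood.

Electronic energies in the gas phase, barriers from the reactant at its lowest located minimum; both levels on geometries from B3LYP-D3(BJ)/def2-SVP. This step's barrier is 24.0 kcal/mol at M06-2X/def2-TZVP and 21.3 kcal/mol at ωB97M-V/def2-TZVP: it moves by -2.7 kcal/mol. Eight of ten of the 96 steps of its class computed alike show a move between -2.9 kcal/mol and -2.1 kcal/mol, with a median of -2.5 kcal/mol: this step lies inside that span. In eight of ten or more of these steps the class's median, added to the barrier at M06-2X/def2-TZVP, gave the barrier at ωB97M-V/def2-TZVP to within 0.4 kcal/mol: on a next step of the class computed alike allow for that much. For this step too the sum came within the allowance: 21.5 kcal/mol, 0.2 kcal/mol from its barrier at ωB97M-V/def2-TZVP; without the median added the miss is 2.7 kcal/mol; this step is itself among the 96 steps counted.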